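Look at the groups around the reacting atoms in `CC[N-:7]/[N+:2](C)=[N:8]/C.COC(=O)[CH:3]=[CH2:4]>>CC[N:7]1[N:2](C)[N:8](C)[CH2:4][C@@H:3]1C(=O)OC`. One partner is a chain of three nitrogens. N7 carries an ethyl group and a formal negative charge. N2, in the middle, carries a methyl group and a formal positive charge. N8 carries the other methyl group and is drawn with a double bond to N2, so the chain as a whole is neutral. No nitrogen in the chain has a hydrogen on it. The other partner is methyl acrylate: C3 is the alkene carbon that bears the methyl ester group and one hydrogen, and C4 is the plain methylene end, with two hydrogens and no other group. So one end of the alkene has a group on it and the other has none.

Which atoms have to meet? The ends of the nitrogen chain are N7 and N8, and the ends of the alkene are C3 and C4. In the product N8 is bonded to C4 and N7 is bonded to C3, so the nitrogen with the ethyl group stands next to the carbon with the ester group, and the methylene stands next to a nitrogen with a methyl group. Two bonds form in this one step, N8-C4 and N7-C3. N8-N2 drops to a single bond, and C4-C3 drops to a single bond. The product, `CC[N:7]1[C@@H:3](C(=O)OC)[CH2:4][N:8](C)[N:2]1C`, is a five-membered ring of three nitrogens and two carbons, and its formal charges are gone. C3 is now a stereocentre, and the ester group stays on it. At the saddle point the reacting atoms form a ring of five atoms, and the structure is endo, with the ester carbonyl group s-cis to the reacting C4-C3 double bond.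

How high is the barrier for this step? Energies are electronic, at B3LYP-D3(BJ)/def2-SVP; the barrier is counted from the complex of the two partners; each number in a solvent rests on single points at the gas-phase geometries and is set against the gas phase; 0.5 kcal/mol or less counts as about the same. For this step the calculation finds a barrier of 14.2 kcal/mol in the gas phase. For acetonitrile, the conductor-like model lowers the barrier by 0.3 kcal/mol; SMD lowers it by 0.5 kcal/mol: both count as about the same as in the gas phase. For toluene, the conductor-like model lowers the barrier by 0.1 kcal/mol; SMD lowers it by 0.7 kcal/mol: the first counts as about the same as in the gas phase. In the conductor-like model the barrier comes out about the same in acetonitrile and in toluene: 0.2 kcal/mol apart. The charges are IAO charges. The labelled atoms are N7, N2 and N8 of the nitrogen chain and C3 and C4 of the alkene as drawn; at them N8-C4 and N7-C3 form, and N8-N2 and C4-C3 drop to single bonds. The labelled atoms bear 0.26 e less charge, whatever its sign, at the transition state than at the reactant end of the path. In every 100 steps computed alike whose labelled atoms bear over 0.10 e less charge, signs aside, at the transition state, acetonitrile in the conductor-like model lowers the barrier in 31, raises it in 34 and leaves it about the same in 35: this step belongs to the 35 with about the same barrier; in SMD acetonitrile leaves this step's barrier about the same.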